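`C/[N:2]=[C:4](/N)[CH:6]=[C:3](C)C`

N2-C3, C3-C6, C4-C6 and C4-N2 are the four bonds to follow in this step: `C/[N:2]=[C:4](/N)[CH:6]=[C:3](C)C>>C[N:2]1[C:3](C)(C)[CH:6]=[C:4]1N`. The steps of its class are taken from two public data sets and computed anew: those in which the same pattern of bonds between the same elements forms, breaks and changes in order.

The reactant `C/[N:2]=[C:4](/N)[CH:6]=[C:3](C)C` is an open chain with no ring in it. Its four reacting atoms run in a row: N2, C4, C6, C3. Two double bonds stand in that row, one at each end, C4-N2 and C3-C6, with the single bond C4-C6 between them. N2 is a nitrogen that carries one methyl group. C4 is a carbon that carries an amino group and is joined to both N2 and C6. C6 is a carbon with one hydrogen on it. C3 stands at the other end of the row and carries two methyl groups. The two ends of the row, N2 and C3, are the atoms that have to meet.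

One bond has to be made: N2-C3 forms, joining that nitrogen to that carbon. Nothing is broken outright, and the other three bonds change their order. C3-C6 drops to a single bond. C4-C6 rises to a double bond. C4-N2 drops to a single bond. All hydrogens stay on the atoms that held them, and the amino group and the three methyl groups stay where they were attached.

The product `C[N:2]1[C:4](N)=[CH:6][C:3]1(C)C` has a four-membered ring of N2, C3, C6 and C4, and the one double bond left in the ring is C4-C6. N2 now bears three single bonds, to its methyl group, C3 and C4. C3 now bears four single bonds, to its two methyl groups, N2 and C6. Reactant and product are neutral isomers of each other.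

Geometries from B3LYP-D3(BJ)/def2-SVP; on them electronic energies in the gas phase, barriers from the minimum at the reactant end of the path. The barrier of this step: 57.9 kcal/mol at B3LYP/def2-SVP; 57.1 kcal/mol at B3LYP-D3(BJ)/def2-SVP; the move, -0.8 kcal/mol. For that change the class's median is -0.1 kcal/mol over 261 steps computed alike; eight of ten lie between -0.7 kcal/mol and +0.4 kcal/mol; this step lies under the lower end of that span. Between B3LYP/def2-SVP and B3LYP-D3(BJ)/def2-SVP the class's median move is small, -0.1 kcal/mol: on a next step of this class computed alike it is the allowance that counts: 0.6 kcal/mol around the barrier at B3LYP/def2-SVP with the median added, as in eight of ten or more of these steps. For this step the sum is 57.8 kcal/mol and the barrier at B3LYP-D3(BJ)/def2-SVP 57.1 kcal/mol: 0.7 kcal/mol apart, outside the allowance; taken as it is, the barrier at B3LYP/def2-SVP misses that at B3LYP-D3(BJ)/def2-SVP by 0.8 kcal/mol; this step is itself among the 261 steps counted.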